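Let me look at what is drawn: `CC(C)/[CH:1]=[S+:9]/[O-:3].CCC[CH:8]=[CH2:5]>>CCC[C@@H:8]1[O:3][S:9][C@H:1](C(C)C)[CH2:5]1`. I start on the left. C1 carries an isopropyl group and one hydrogen. C1 is double-bonded to S9. S9 carries a formal positive charge. O3 is bonded to S9 and carries a formal negative charge. The chain C1, S9, O3 has a carbon at one end and an oxygen at the other. Now the alkene. C5 is a methylene end. C8 carries one hydrogen and a propyl group.

The step drawn here, read from left to right, is a 1,3-dipolar cycloaddition of a sulfine (a thiocarbonyl oxide) to an alkene.

I commit to the bonds as drawn. Two bonds form: C1-C5 and O3-C8. The carbon with the isopropyl group meets the methylene end, and the oxygen meets the carbon with the propyl group. C1-S9 drops to a single bond. C5-C8 drops to a single bond. The product is a five-membered ring with sulfur and oxygen side by side. In that ring S9 stands between C1 and O3, and C5 stands between C1 and C8. The formal charges are gone from the drawing. C1 and C8 each carry a defined configuration in the product as drawn. That is all the drawing tells me.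

Now I need energies and bond orders, and I fix their meaning. Unless something else is named, an energy here is an electronic energy at B3LYP-D3(BJ)/def2-SVP in the gas phase, and a barrier is counted from the complex of the two partners. Bond orders are Wiberg bond orders in the IAO basis and charges are IAO charges.

I walk the path from the reactant end. I look at C1 with C5 and at O3 with C8. In the calculation, 3% into the stretch of the path in which the bonds change, the electronic energy at B3LYP-D3(BJ)/def2-SVP in the gas phase stands at 5.2 kcal/mol above the complex of the two partners; C1-C5 is 2.72 Å long (bond order 0.06), O3-C8 is 2.77 Å long (0.05).

Where does the transition state lie? The transition state comes at 45% of the stretch of the path in which the bonds change.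

How far have the bond changes come there? Judged by how far the bond changes have come at the transition state, 34% on average (under 40% early, over 60% late), the transition state is early; the per cent of the stretch says where it lies on the way, which is another measure.

At the transition state the reacting atoms form a ring of five atoms, and the arrangement is endo, with the propyl group as reference.

How high is the barrier? The calculation gives a barrier of 12.8 kcal/mol in electronic energy above the complex of the two partners at B3LYP-D3(BJ)/def2-SVP in the gas phase. Right beside it stands a barrier of 21.2 kcal/mol in electronic energy above the complex of the two partners at ωB97M-V/def2-TZVP//B3LYP-D3(BJ)/def2-SVP in the gas phase.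

The path has a single stage.

I go on along the path and return to the same atoms, C1 with C5 and O3 with C8. On the computed path, 97% into the stretch of the path in which the bonds change, the electronic energy at B3LYP-D3(BJ)/def2-SVP in the gas phase stands at 27.5 kcal/mol below the complex of the two partners; C1-C5 is 1.58 Å long (bond order 0.98), O3-C8 is 1.66 Å long (0.84).

The point at 97% of that stretch is not the path's end: its energy stands 11.7 kcal/mol above the minimum at the product end of the path. The step has a reaction energy in electronic energy between the minima at the two ends of the path at B3LYP-D3(BJ)/def2-SVP in the gas phase that comes to -39.2 kcal/mol. Oxidised sulfur needs a larger basis than def2-SVP. B3LYP-D3(BJ)/def2-SVP puts this step's reaction energy too low: on the same geometries ωB97M-V/def2-TZVP gives -32.7 kcal/mol.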